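`COC/[C:6](=[N:2]\C)[C:5](C)=[N+:9]=[N-:7]`

Let me work through this. One position varies: the group on C6. Five groups are tried there: methoxymethyl, ethyl, (trimethylsilyl)methyl, tert-butyl and propyl. Everything else stays fixed. I take the methoxymethyl member as my drawing, and its starting molecule is `C/[N:2]=[C:6](\COC)[C:5](C)=[N+:9]=[N-:7]`.

I read the chain atom by atom. The imine nitrogen N2 carries a methyl group and is double-bonded to C6. C6 carries the varied group and is joined to C5. C5 carries a methyl group and the diazo unit, with N9 in the middle and N7 at the end. N9 has the formal plus charge and N7 the formal minus charge. So the chain runs N2, C6, C5, N9, N7, and both its ends are nitrogens.

Now the whole change: `COC/[C:6](=[N:2]\C)[C:5](C)=[N+:9]=[N-:7]>>COC[c:6]1[n:2](C)[n:7][n:9][c:5]1C`. The product is `COCc1c(C)nnn1C`, a five-membered ring of three nitrogens and two carbons.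

I count the bonds. One new bond forms, N2-N7, and it closes the ring. No bond breaks. N2-C6 drops to a single bond. C6-C5 gains double-bond character, and C5-N9 drops to a single bond. N2 ends up bonded to its methyl group, to C6 and to N7. All five members share this change.

Where does the varied group sit? Directly on C6. C6 becomes a ring atom, and its bonds to N2 and C5 both change. So the variation touches a reacting atom itself. It stands on neither end of the new bond: C6 lies one bond from N2 and three bonds from N7 along the chain.

Now I sort the groups as drawn. Which atom touches C6? In all five it is carbon. In four of them that carbon is a methylene: ethyl, propyl, methoxymethyl and (trimethylsilyl)methyl. In tert-butyl it is a carbon with three methyl groups and no hydrogen. That is my first split, four against one. Inside the four I split again by the atom behind the methylene. Ethyl and propyl have carbon there and differ by one carbon in the chain. Methoxymethyl has oxygen there. (Trimethylsilyl)methyl has silicon there, with three methyl groups on it.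

What do I want to know? How high is the climb to the closed ring? How wide is the spread over the five groups? Which other quantity changes from member to member along with the climb? I take these one at a time.

Energies come in now. What follows is electronic energy at ωB97M-V/def2-TZVP on geometries from B3LYP-D3(BJ)/def2-SVP in the gas phase wherever nothing else is named, with each barrier counted from the reactant at its lowest located minimum.

I begin with the oxygen case and the two-carbon chain. Here the barrier in electronic energy above the reactant at its lowest located minimum at ωB97M-V/def2-TZVP//B3LYP-D3(BJ)/def2-SVP in the gas phase for the methoxymethyl member, 8.4 kcal/mol, and that for the ethyl member, 8.3 kcal/mol, are about the same. Then I set (trimethylsilyl)methyl beside tert-butyl. For this pair, the barrier in electronic energy above the reactant at its lowest located minimum at ωB97M-V/def2-TZVP//B3LYP-D3(BJ)/def2-SVP in the gas phase for the (trimethylsilyl)methyl member, 9.0 kcal/mol, is higher than that for the tert-butyl member, 7.9 kcal/mol. Propyl is still open. The calculation places it at a barrier of 8.3 kcal/mol in electronic energy above the reactant at its lowest located minimum at ωB97M-V/def2-TZVP//B3LYP-D3(BJ)/def2-SVP in the gas phase for the propyl member. I note a range of 1.1 kcal/mol between the lowest and the highest value of the barrier in electronic energy above the reactant at its lowest located minimum at ωB97M-V/def2-TZVP//B3LYP-D3(BJ)/def2-SVP in the gas phase in the series. Beside it stands a range of 1.4 kcal/mol between the lowest and the highest value of the barrier in electronic energy above the reactant at its lowest located minimum at B3LYP-D3(BJ)/def2-SVP in the gas phase in the series.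

Now I look for a quantity to set next to the barriers. I take the reaction energy. All five members end in the same ring, with the varied group still on C6. In the calculation, in rising order of the reaction energy in electronic energy between the separate, relaxed molecules of the two sides at ωB97M-V/def2-TZVP//B3LYP-D3(BJ)/def2-SVP in the gas phase: the tert-butyl member, -37.8 kcal/mol; the methoxymethyl member, -33.1 kcal/mol; the propyl member, -31.3 kcal/mol, and the ethyl member, -31.0 kcal/mol, about the same; the (trimethylsilyl)methyl member, -29.9 kcal/mol.

Next question: how far has the ring closure come at the saddle point? I fix my terms for that. By bond order is meant the Wiberg bond order in the IAO basis, by charge the IAO charge, at B3LYP-D3(BJ)/def2-SVP. As for the position on the path, the transition state is early in all five members.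

The charges come next. N2 and N7 are the two ends of the new bond. I take N2 now. Going through the members I find -0.28 e on N2 at the transition state of the methoxymethyl member, -0.29 e on N2 at the transition state of the ethyl member and -0.29 e on N2 at the transition state of the propyl member. Beside these stand -0.30 e on N2 at the transition state of the (trimethylsilyl)methyl member and -0.31 e on N2 at the transition state of the tert-butyl member.

Now the other end of the new bond. The optimised structures have -0.07 e on N7 at the transition state of the methoxymethyl member, -0.07 e on N7 at the transition state of the ethyl member and -0.07 e on N7 at the transition state of the propyl member. With them go -0.07 e on N7 at the transition state of the (trimethylsilyl)methyl member and -0.08 e on N7 at the transition state of the tert-butyl member.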